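Start with the drawing: `O=[c:7]1[o:4][c:8](-c2ccc(C3CCC3)o2)[n:2][s:6]1>>O=[C:7]=[O:4].c1cc([C:8]#[N+:2][S-:6])oc1C1CCC1`. The five-membered ring holds S6, N2, C8, O4 and C7. C7 carries the carbonyl oxygen and sits between S6 and O4. C8 sits between O4 and N2, and it carries a furan ring, which in turn bears a cyclobutyl group. The two bonds that break are C8-O4 and S6-C7. C7 keeps its carbonyl oxygen, takes O4 with it and leaves as carbon dioxide. C8, N2 and S6 stay on the furan as a chain, with a positive charge drawn on N2 and a negative one on S6.

As drawn, from left to right, this step is a loss of carbon dioxide from a 1,3,4-oxathiazol-2-one to a nitrile sulfide.

From these structures the forecaster reasoned that the furan on C8 should stabilise the new dipole somewhat, and that this should be a secondary effect on the barrier. The forecaster argued that the nitrile sulfide would be a high-energy product. It reasoned that making carbon dioxide would not repay the loss of the ring, so the products should lie above the reactant in electronic energy.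

How high is the climb, then? For what comes next, the level is ωB97M-V/def2-TZVP//B3LYP-D3(BJ)/def2-SVP in the gas phase and the energies are given in electronic energy, unless something else is named; a barrier is counted from the reactant at its lowest located minimum. The calculation gives a 42.9 kcal/mol barrier in electronic energy above the reactant at its lowest located minimum at ωB97M-V/def2-TZVP//B3LYP-D3(BJ)/def2-SVP in the gas phase. The blind forecast of 32.0 kcal/mol for the barrier in electronic energy above the reactant at its lowest located minimum at ωB97M-V/def2-TZVP//B3LYP-D3(BJ)/def2-SVP in the gas phase came out 10.9 kcal/mol too low.

The bare electronic energy is one way to quote this climb, and a chemist planning a reaction will meet others. Zero-point energy comes next, with a 40.6 kcal/mol barrier in electronic energy with zero-point energy above the reactant at its lowest located minimum at ωB97M-V/def2-TZVP//B3LYP-D3(BJ)/def2-SVP in the gas phase. The enthalpy of activation is the heat a molecule must take up at constant pressure to reach the saddle point, with zero-point and thermal motion counted in. Here the step shows a 41.2 kcal/mol barrier in enthalpy above the reactant at its lowest located minimum at ωB97M-V/def2-TZVP//B3LYP-D3(BJ)/def2-SVP in the gas phase. Free energy is the next kind to look at. Going from electronic energy to free energy (harmonic, 1 atm) at B3LYP-D3(BJ)/def2-SVP in the gas phase lowers the barrier, counted from the reactant at its lowest located minimum, by 4.3 kcal/mol. The figure on the good level is a 38.6 kcal/mol barrier in free energy (harmonic, 1 atm) above the reactant at its lowest located minimum at ωB97M-V/def2-TZVP//B3LYP-D3(BJ)/def2-SVP in the gas phase. The treatment of the low modes after Grimme brings a 39.4 kcal/mol barrier in free energy (low modes after Grimme, 1 atm) above the reactant at its lowest located minimum at ωB97M-V/def2-TZVP//B3LYP-D3(BJ)/def2-SVP in the gas phase. The standard state is the last switch, giving a 38.6 kcal/mol barrier in free energy (harmonic, 1 M) above the reactant at its lowest located minimum at ωB97M-V/def2-TZVP//B3LYP-D3(BJ)/def2-SVP in the gas phase and a 39.4 kcal/mol barrier in free energy (low modes after Grimme, 1 M) above the reactant at its lowest located minimum at ωB97M-V/def2-TZVP//B3LYP-D3(BJ)/def2-SVP in the gas phase.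

Every figure so far shares one zero. The minimum at the reactant end of the path is a second starting point, and it gives a 42.2 kcal/mol barrier in electronic energy above the minimum at the reactant end of the path at ωB97M-V/def2-TZVP//B3LYP-D3(BJ)/def2-SVP in the gas phase.

Now for where the step leads. The path ends with a reaction energy in electronic energy between the minima at the two ends of the path at ωB97M-V/def2-TZVP//B3LYP-D3(BJ)/def2-SVP in the gas phase that comes to 17.4 kcal/mol. The same two minima show a reaction energy in electronic energy between the minima at the two ends of the path at B3LYP-D3(BJ)/def2-SVP in the gas phase that comes to 7.6 kcal/mol. The calculation also has a reaction energy in electronic energy between the separate, relaxed molecules of the two sides at ωB97M-V/def2-TZVP//B3LYP-D3(BJ)/def2-SVP in the gas phase that comes to 21.8 kcal/mol. The blind forecast of 8.0 kcal/mol for the reaction energy in electronic energy between the separate, relaxed molecules of the two sides at ωB97M-V/def2-TZVP//B3LYP-D3(BJ)/def2-SVP in the gas phase came out 13.8 kcal/mol too low.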